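The question is which bonds change in the step `O=[C:5]=[CH:8][C:2](Cl)=[O:4].C[Si](C)(C)C[C:3](C)=[O:7]>>C[Si](C)(C)C[C@@:3]1(C)[O:4][C:2](Cl)=[CH:8][C:5](=O)[O:7]1`, and how far its barrier differs between two kinds of calculation, both for this step and for a next one of its class.

In `O=[C:5]=[CH:8][C:2](Cl)=[O:4]`, C2 carries a chlorine and a double bond to O4. Its neighbour C8 carries one hydrogen and links C2 to C5. C5 is the ketene carbon, with one double bond to C8 and another to an unlabelled oxygen. In `C[Si](C)(C)C[C:3](C)=[O:7]`, C3 is a ketone carbon with a double bond to O7, and it carries two carbon groups: a methyl group and a trimethylsilylmethyl group, whose methylene stands between C3 and silicon. The step drawn here, read from left to right, is a [4+2] cycloaddition of an alpha-oxoketene with a carbonyl compound to a 1,3-dioxin-4-one.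

Two bonds form, and each joins the two molecules. O4-C3 forms between the oxygen of the acid chloride group and the ketone carbon. C5-O7 forms between the ketene carbon and the ketone oxygen. Four drawn bonds change their order. C3-O7 drops to a single bond, as the ketone carbon takes on its second oxygen. O4-C2 drops to a single bond, and C8-C5 drops to a single bond. C2-C8 rises to a double bond. What is new in `C[C@@:3]1(C[Si](C)(C)C)[O:7][C:5](=O)[CH:8]=[C:2](Cl)[O:4]1` is a six-membered ring of C3, O4, C2, C8, C5 and O7. C3 now bears two ring oxygens with its methyl and trimethylsilylmethyl groups, and it is drawn with one configuration. C2 bears the chlorine on the ring double bond, and C5 is a ring carbonyl carbon that keeps the unlabelled oxygen.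

Barriers from the complex of the two partners, in electronic energy, in the gas phase, on geometries optimised at B3LYP-D3(BJ)/def2-SVP. Counted from the separated molecules this step's barrier at B3LYP/def2-SVP is 3.3 kcal/mol: the two first bind to a complex 1.6 kcal/mol below them, and it is from that complex that the climb to the saddle point starts; so the barriers here count from it. The depth of the complex is no sharp number here: in a double-zeta basis close partners borrow each other's basis functions, and that lowers both the complex and the transition state by a few kcal/mol against the separated molecules. This step's barrier is 4.9 kcal/mol at B3LYP/def2-SVP and 2.8 kcal/mol at B3LYP-D3(BJ)/def2-SVP: it moves by -2.1 kcal/mol. In its class, 248 steps computed alike, the same change comes to -0.7 kcal/mol in the median and to between -1.7 kcal/mol and +1.4 kcal/mol in eight of ten: this step lies under the lower end of that span. What to allow for on a next step of this class computed alike: 2.1 kcal/mol around the barrier at B3LYP/def2-SVP with the class's median added, as in eight of ten or more of these steps. This step's own sum, 4.2 kcal/mol, misses its barrier at B3LYP-D3(BJ)/def2-SVP by 1.4 kcal/mol: within the allowance; the allowance is the longer of the span's two sides, so a step beyond the span's nearer end can still lie within the allowance; with nothing added the two barriers lie 2.1 kcal/mol apart; this step is itself among the 248 steps counted.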